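Which bonds change between the named atoms in the step `COc1ccc(N=[C:4]=[N:1]C)cc1.[O:9]=[CH:5][OH:7]>>COc1ccc(/N=[C:4](/[NH:1]C)[O:9][CH:5]=[O:7])cc1`, and what sits at those atoms as drawn?

C4 is the central carbon of the carbodiimide `C[N:1]=[C:4]=Nc1ccc(OC)cc1`: it has no hydrogen and two nitrogen neighbours, each joined to it by a double bond. One of them, N1, bears a methyl group; the other, which has no label, bears a phenyl ring with a methoxy group para to that nitrogen. The partner `[O:9]=[CH:5][OH:7]` is formic acid. Its C5 bears one hydrogen, a doubly bonded O9 and a singly bonded O7, and H7 sits on O7.

The step drawn here, read from left to right, is an addition of a carboxylic acid to a carbodiimide over a ring of six, giving the O-acylisourea.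

H7 leaves O7 and passes to N1: O7-H7 breaks and N1-H7 forms. O9 attaches to C4, and C4-O9 forms. N1-C4 drops to a single bond. O9-C5 drops to a single bond, and C5-O7 rises to a double bond. In the product `C[NH:1]/[C:4](=N/c1ccc(OC)cc1)[O:9][CH:5]=[O:7]`, C4 has three neighbours: N1, O9 and the unlabelled nitrogen, to which it is doubly bonded. N1 bears its methyl group and the former H7. C5 stands as a formyl group on O9, with O7 as its carbonyl oxygen.

As its zero a barrier has the separated molecules; barriers are told in electronic energy, at B3LYP-D3(BJ)/def2-SVP; the geometries are those optimised in the gas phase, and a solvent model enters by single-point energies on them. From a conductor-like polarizable continuum model of acetonitrile to the SMD (solvation model based on density) continuum model of acetonitrile this step's barrier goes from 3.9 kcal/mol to 4.7 kcal/mol: the change of model shifts the barrier by +0.8 kcal/mol. With 69 steps of this class counted, the same change of model shifts the barrier by +0.8 kcal/mol in the median, and by +0.5 kcal/mol to +1.2 kcal/mol in eight of ten; this step, itself counted, lies within that span. When a further step of the class is taken up, the barrier in the conductor-like model of acetonitrile plus 0.8 kcal/mol serves as the estimate of the one in the SMD model of acetonitrile; the margin on that is 0.4 kcal/mol, the span's greatest distance from the median; the margin is on the shift alone, not on how true either model is. For the step at hand, 3.9 kcal/mol plus 0.8 kcal/mol gives 4.7 kcal/mol, the very value computed in the SMD model of acetonitrile, to the tenth; with nothing added the gap would be 0.8 kcal/mol. On the same geometries the more reliable ωB97M-V/def2-TZVP puts this step's gas-phase barrier 6.6 kcal/mol higher than B3LYP-D3(BJ)/def2-SVP does.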